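Both partners can be read from the drawing. The azide `C[N:5]=[N+:8]=[N-:3]` carries a methyl group on N5, the nitrogen at one end of the chain; N8 stands in the middle, and N3 at the opposite end bears no substituent. The alkyne `CC(=O)N(C)C[C:7]#[CH:9]` is terminal: C9 bears a hydrogen, and C7 is joined to a methylene group. That methylene group is bonded to the amide nitrogen, which also bears a methyl group and an acetyl group. N5 and C7 are the two substituted reacting atoms, and N3 and C9 are the two unsubstituted ones.

The two ends of the azide must each find a carbon of the alkyne, and there are two ways to pair them. On the substituted carbon at substituted nitrogen path, drawn as `C[N:5]=[N+:8]=[N-:3].CC(=O)N(C)C[C:7]#[CH:9]>>CC(=O)N(C)C[c:7]1[n:5](C)[n:8][n:3][cH:9]1`, N5-C7 and N3-C9 form. Its product `CC(=O)N(C)Cc1cnnn1C` has the methyl-bearing nitrogen and the carbon with the amide side chain as ring neighbours. On the substituted carbon at terminal nitrogen path, drawn as `C[N:5]=[N+:8]=[N-:3].CC(=O)N(C)C[C:7]#[CH:9]>>CC(=O)N(C)C[c:7]1[n:3][n:8][n:5](C)[cH:9]1`, N5-C9 and N3-C7 form. In its product `CC(=O)N(C)C[c:7]1[cH:9][n:5](C)[n:8][n:3]1`, the ring neighbour of N5 is C9 with its hydrogen, and the side chain on C7 stands beside N3. Both products are five-membered rings made of the three azide nitrogens and the two alkyne carbons.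

The forecaster mistook N3 for the more nucleophilic end of the azide, which is in fact the substituted nitrogen, N5. On that premise, it reasoned that the amide nitrogen would pull electron density inductively and would make C7 the better partner for N3. It argued that the rival pairing would bring the methyl on N5 and the side chain on C7 onto adjacent ring positions, and that the transition state would have to pay for that contact. The forecaster judged that both effects would be mild and that the two barriers would lie close together. The forecaster expected that the substituted carbon at terminal nitrogen path would have the lower barrier by a small gap.

The level is ωB97M-V/def2-TZVP//B3LYP-D3(BJ)/def2-SVP in the gas phase, the energies are given in electronic energy and a barrier is counted from the separated molecules, unless something else is named. The blind forecast that the substituted carbon at terminal nitrogen path would have the lower barrier does not hold: the barrier in electronic energy above the separated molecules at ωB97M-V/def2-TZVP//B3LYP-D3(BJ)/def2-SVP in the gas phase on the substituted carbon at terminal nitrogen path, 17.9 kcal/mol, is higher than that on the substituted carbon at substituted nitrogen path, 16.7 kcal/mol. As for the size of the gap, the blind forecast of 1.2 kcal/mol for the gap by which the substituted carbon at terminal nitrogen path would lie below the other, both barriers taken in electronic energy above the separated molecules at ωB97M-V/def2-TZVP//B3LYP-D3(BJ)/def2-SVP in the gas phase, came out 2.4 kcal/mol too large.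

Each path passes through a transition state in which the reacting atoms form a ring of five atoms. The two forming bonds can be compared at these saddle points. N5-C7 at the transition state of the substituted carbon at substituted nitrogen path, 2.21 Å, is longer than N3-C9, 2.15 Å. On the other path, N5-C9 at the transition state of the substituted carbon at terminal nitrogen path, 2.18 Å, and N3-C7, 2.20 Å, are about the same.

Lengths alone leave open how far each bond has come, and that question calls for bond orders. The bond orders are of Wiberg's kind, in the IAO basis, at B3LYP-D3(BJ)/def2-SVP. Read that way, N3-C9 and N5-C7 are about equally far along at the transition state of the substituted carbon at substituted nitrogen path. The matching statement for the other path is this: at the transition state of the substituted carbon at terminal nitrogen path, N5-C9 and N3-C7 are about equally far along. On the position along the path, the transition state is early in both paths. The two paths are about the same in the mean share of their change in bond order that the two forming bonds have made and the synchronicity, all at the transition state.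

The two regioisomeric products come next. For these, the reaction energy in electronic energy between the separate, relaxed molecules of the two sides at ωB97M-V/def2-TZVP//B3LYP-D3(BJ)/def2-SVP in the gas phase on the substituted carbon at terminal nitrogen path, -79.4 kcal/mol, and that on the substituted carbon at substituted nitrogen path, -78.7 kcal/mol, are about the same.

Between the two saddle points, the substituted carbon at substituted nitrogen path is favoured over the substituted carbon at terminal nitrogen path, of the paths computed. In figures, the barrier in electronic energy above the separated molecules at ωB97M-V/def2-TZVP//B3LYP-D3(BJ)/def2-SVP in the gas phase of the substituted carbon at substituted nitrogen path lies 1.2 kcal/mol below that of the substituted carbon at terminal nitrogen path. The same two saddle points also have barriers at the level of their geometries: the barrier in electronic energy above the separated molecules at B3LYP-D3(BJ)/def2-SVP in the gas phase on the substituted carbon at substituted nitrogen path, 10.1 kcal/mol, is lower than that on the substituted carbon at terminal nitrogen path, 12.4 kcal/mol.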